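What could the forecaster see, and what was hidden from it? It saw the two drawn molecules, the bonds that change, and the question asked of it; every energy and every distance of the calculation stayed out of its sight. The reaction is `[H]/[N:1]=[N:9]/N=C.N/[CH:8]=[CH:7]\[CH3:3]>>C=N[N:9]([NH2:1])[CH:8](N)[CH:7]=[CH2:3]`, and partner A is `[CH3:3]/[CH:7]=[CH:8]\N`, which bears C3, H3, C7 and C8, and partner B is `[H]/[N:1]=[N:9]/N=C`, which bears N1 and N9. What has to happen on paper can be read off the drawn structures. H3-N1 forms, C8-N9 forms, and C3-H3 breaks. The reacting atoms close a ring of six atoms at the transition state. C8 carries an amino group, and C3 is the methyl carbon that gives up H3.

What would one have to know to guess a barrier from that? The forecaster reasoned that the amino group would make C7 the nucleophilic carbon of the alkene, while the new bond was expected at C8. It thought that this group would therefore give no help to the closing of the carbon-nitrogen bond. The forecaster judged that N9 would be ill suited to C8 as a bonding partner, and it thought that the nitrogen-nitrogen double bond would lack any strong activation. From this it expected a barrier on the high side for a reaction of this type. On geometry, the forecaster pictured the carbon-nitrogen bond as only partly made and expected the hydrogen to be roughly midway between its two anchors. The forecaster concluded that the transition state should be central.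

Where do the atoms stand at the saddle point? The calculation gives 1.22 Å for H3-N1 and 2.39 Å for C8-N9 and 1.50 Å for C3-H3 at the transition state. For scale, the path ends with H3-N1 measuring 1.02 Å at the product end of the path and C8-N9 measuring 1.49 Å. Lengths alone do not say how far a bond has changed, and a second measure is needed: charges are IAO charges and bond orders are Wiberg bond orders in the IAO basis, at B3LYP-D3(BJ)/def2-SVP. By that measure, H3-N1 stands at 62% of its change in bond order at the transition state, and C3-H3 stands at 65% of its change in bond order. For the heavy-atom bond, C8-N9 stands at 22% of its change in bond order. Over all three, the three forming and breaking bonds have made 50% of their change in bond order on average. Which motion carries the system across? The calculation finds a single imaginary frequency of 931i cm-1, and of the stretching of the three forming and breaking bonds in the imaginary mode, C3-H3 makes up 59%. As for the sequence, along the path H3-N1 changes before C8-N9.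

How high is the climb? A convention has to be fixed before any energy is named: the level is ωB97M-V/def2-TZVP//B3LYP-D3(BJ)/def2-SVP in the gas phase and the energies are given in electronic energy, unless something else is named; a barrier is counted from the complex of the two partners. The calculation gives a barrier of 36.9 kcal/mol in electronic energy above the complex of the two partners at ωB97M-V/def2-TZVP//B3LYP-D3(BJ)/def2-SVP in the gas phase. What does the step return once it is over? It comes with a reaction energy of -0.3 kcal/mol in electronic energy between the minima at the two ends of the path at ωB97M-V/def2-TZVP//B3LYP-D3(BJ)/def2-SVP in the gas phase. Where is the cost of the climb located? A split into distortion and interaction answers that: the 37.7 kcal/mol of electronic energy to distort partner A, the 6.7 kcal/mol of electronic energy to distort partner B and the electronic interaction energy of -24.4 kcal/mol between them add up to the barrier of 20.0 kcal/mol in electronic energy above the separated molecules at B3LYP-D3(BJ)/def2-SVP in the gas phase.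

Now the guesses, one at a time. On the height: the blind forecast of 28.0 kcal/mol for the barrier in electronic energy above the complex of the two partners at ωB97M-V/def2-TZVP//B3LYP-D3(BJ)/def2-SVP in the gas phase came out 8.9 kcal/mol too low. On the hydrogen's new bond: the blind forecast of 1.35 Å for H3-N1 at the transition state came out 0.13 Å too long, which counts as a hit. On the carbon-nitrogen distance: the forecast of 2.10 Å for C8-N9 came out 0.29 Å too short. On the place of the saddle point along the path: the blind forecast that the transition state would be central holds: the transition state is central.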